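On seeing the structures, the forecaster thought of the acetyl group beside the triple bond. Before that thought can be tested, what exactly is drawn? The step is this: `COC(=O)[N-:4][N+:5](C)=[CH2:3].CC(=O)[C:7]#[CH:9]>>COC(=O)[N:4]1[N:5](C)[CH2:3][C:7](C(C)=O)=[CH:9]1`. As drawn, from left to right, this step is a 1,3-dipolar cycloaddition of an azomethine imine to an alkyne. Partner A is `[CH2:3]=[N+:5](C)[N-:4]C(=O)OC`, which bears C3, N4 and N5, and partner B is `[CH:9]#[C:7]C(C)=O`, which bears C7 and C9.

What can be read off the drawing alone? In partner A, N5 carries a methyl group and the methylene end C3, while N4 carries the ester group. In partner B, C7 carries the acetyl group and C9 is the terminal carbon. C3-C7 forms, N4-C9 forms, and a five-membered ring closes. C3-N5 drops to a single bond, and C7-C9 drops to a double bond.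

Everything beyond that needs an argument. The forecaster reasoned that the acetyl group made C9 the electrophilic end of the triple bond. It inferred that the nitrogen end of the dipole would lead the attack. The forecaster expected N4-C9 to be clearly shorter than C3-C7 at the transition state, with C3 approaching C7 only loosely. The forecaster judged the dipole reactive and the alkyne a good acceptor, so the barrier should be modest. The forecaster reasoned that losing a triple bond and an ionic dipole should release a great deal of energy. It concluded that the transition state should come early, with long forming bonds and little reshaping of either partner.

Each of those claims needs its own test, and distances are the plainest place to begin. What yardstick does the finished ring offer? The product has an N4-C9 distance of 1.38 Å at the product end of the path and a C3-C7 distance of 1.51 Å. How far apart are the same atoms at the saddle point? The optimised structure has an N4-C9 distance of 2.08 Å at the transition state. The forecast of 2.05 Å for N4-C9 was 0.03 Å too short, which counts as a hit. The carbon-carbon contact shows a C3-C7 distance of 2.49 Å. The forecast of 2.35 Å for C3-C7 was 0.14 Å too short, which counts as a hit.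

Which pair of orbitals faces the reaction across the narrower gap? Partner A brings the HOMO of partner A at -6.0 eV at B3LYP-D3(BJ)/def2-SVP, and partner B brings the LUMO of partner B at -1.8 eV at B3LYP-D3(BJ)/def2-SVP. The gap from the HOMO of partner A to the LUMO of partner B at B3LYP-D3(BJ)/def2-SVP, 4.3 eV, is smaller than the gap from the HOMO of partner B to the LUMO of partner A at B3LYP-D3(BJ)/def2-SVP, 5.8 eV.

What does it cost to bring the molecules into shape, and what is paid back? One convention has to be fixed for the energies: unless something else is named, an energy here is an electronic energy at ωB97M-V/def2-TZVP on geometries from B3LYP-D3(BJ)/def2-SVP in the gas phase and a barrier is counted from the separated molecules. The electronic distortion energy of partner A at B3LYP-D3(BJ)/def2-SVP in the gas phase, 6.2 kcal/mol, and that of partner B, 6.0 kcal/mol, are about the same. Against that cost stands an electronic interaction energy of -16.7 kcal/mol between the two distorted partners at the transition state at B3LYP-D3(BJ)/def2-SVP in the gas phase.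

How high is the pass itself? The climb from the encounter of the partners comes out as an 8.8 kcal/mol barrier in electronic energy above the complex of the two partners at ωB97M-V/def2-TZVP//B3LYP-D3(BJ)/def2-SVP in the gas phase. The calculation also gives a 0.6 kcal/mol barrier in electronic energy above the separated molecules at ωB97M-V/def2-TZVP//B3LYP-D3(BJ)/def2-SVP in the gas phase. The blind forecast of 11.0 kcal/mol for the barrier in electronic energy above the separated molecules at ωB97M-V/def2-TZVP//B3LYP-D3(BJ)/def2-SVP in the gas phase was 10.4 kcal/mol too high.

And what waits at the far end of the step? Here the computed figure is a -73.9 kcal/mol reaction energy in electronic energy between the separate, relaxed molecules of the two sides at ωB97M-V/def2-TZVP//B3LYP-D3(BJ)/def2-SVP in the gas phase. Does anything lie between the two ends? Along the path the bonds change in one stage.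

One question remains: how far has the bonding changed at the saddle point? A length alone cannot settle that, so a measure of bonding is needed. The bond orders are of Wiberg's kind, in the IAO basis, at B3LYP-D3(BJ)/def2-SVP. The forming bonds appear as N4-C9 with a bond order of 0.33 at the transition state and C3-C7 with a bond order of 0.19. Beside them stand C3-N5 with a bond order of 1.51 and C7-C9 with a bond order of 2.48. N4-C9 stands at 28% of its change in bond order, and C3-C7 stands at 19% of its change in bond order. The same structure has a synchronicity of 0.79 at the transition state. On average the two forming bonds stand at 23% of their change in bond order at the transition state. The blind forecast that the transition state would be early holds: the transition state is early.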